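Let us put the step on the board and stand back from it: `C=CC[N:1]=[N+:3]=[N-:8].C[C:2](C)=[CH:5][N+](=O)[O-]>>C=CC[N:1]1[N:3]=[N:8][C@H:5]([N+](=O)[O-])[C:2]1(C)C`. The forecaster reasoned straight away that the nitro group would polarise the alkene.

Before we follow that thought, let us read the drawing together. The step drawn here, read from left to right, is a 1,3-dipolar cycloaddition of an azide to an alkene. Partner A is `C=CC[N:1]=[N+:3]=[N-:8]`, which bears N1, N3 and N8, and partner B is `C[C:2](C)=[CH:5][N+](=O)[O-]`, which bears C2 and C5. On the left, N1 carries the allyl chain and N8 stands at the open end of the azide. In the other molecule, C2 carries two methyl groups, while C5 carries the nitro group and one hydrogen. Two bonds form, N1-C2 and N8-C5, and C2-C5 and N1-N3 each drop to a single bond. The product holds a five-membered ring.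

Now we go back to the forecaster and take its thought further. The forecaster reasoned that C5 should be the site where N8 would attack most readily, mistaking C5 for the electrophilic carbon, which in this nitroalkene is C2. It argued that N8-C5 should be the shorter and more advanced bond at the transition state. The forecaster judged that N1-C2 should trail, since it would have to form at a carbon bearing two methyl groups and at the internal nitrogen, which the forecaster mistook for the less nucleophilic end, though in an azide this substituted nitrogen is the more nucleophilic one. The forecaster guessed a length for each of the two new bonds on that reasoning.

For the barrier, the forecaster reasoned that the nitro group should help by narrowing the gap between the frontier orbitals. It expected the two methyl groups on C2 to offset part of that help. It assumed that a free energy counted from a complex would also carry an entropic penalty. The forecaster concluded that these effects would meet at one definite figure above the complex. For the look of the transition state, the forecaster pictured a central structure, since one bond should be fairly advanced by then.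

Those are the commitments on the board, so we can turn to the calculation, beginning with the shape of the path. The path has a single stage.

How long are the new bonds at the transition state? The optimised structure has N1-C2 at 2.07 Å at the transition state, and the forecast of 2.45 Å for N1-C2 came out 0.38 Å too long. The same structure has N8-C5 at 2.18 Å. The forecast of 2.05 Å for N8-C5 came out 0.13 Å too short, which counts as a hit. For scale, we can write the finished ring beside these values: the product end of the path has N1-C2 at 1.48 Å at the product end of the path and N8-C5 at 1.46 Å.

Lengths are one measure, and bond orders give us another. We need one convention for this part of the board: by bond order is meant the Wiberg bond order in the IAO basis, by charge the IAO charge, at B3LYP-D3(BJ)/def2-SVP. The transition state carries N1-C2 with a bond order of 0.36 at the transition state and N8-C5 with a bond order of 0.33. Within the two partners we find C2-C5 with a bond order of 1.41 and N3-N8 with a bond order of 2.10. N1-C2 stands at 39% of its change in bond order, and N8-C5 stands at 32% of its change in bond order. The guess that N8-C5 would be the shorter and more advanced bond does not hold. On average the two forming bonds stand at 36% of their change in bond order. The blind forecast that the transition state would be central does not hold: this is an early transition state.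

That leaves the energies, and we fix our terms at this point: the level is ωB97M-V/def2-TZVP//B3LYP-D3(BJ)/def2-SVP in the gas phase, the energies are given in free energy (low modes after Grimme, 1 M) and a barrier is counted from the complex of the two partners, unless something else is named. We start with the frontier orbitals of the two partners. The gap from the HOMO of partner A to the LUMO of partner B at B3LYP-D3(BJ)/def2-SVP, 4.9 eV, is smaller than the gap from the HOMO of partner B to the LUMO of partner A at B3LYP-D3(BJ)/def2-SVP, 7.0 eV. Next we ask what it costs to bring each partner into its shape at the transition state. The electronic distortion energy of partner B at B3LYP-D3(BJ)/def2-SVP in the gas phase, 11.8 kcal/mol, is smaller than that of partner A, 20.5 kcal/mol. Against those two costs we write an electronic interaction energy of -21.3 kcal/mol between the two distorted partners at the transition state at B3LYP-D3(BJ)/def2-SVP in the gas phase.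

What does the whole step deliver? From end to end the calculation has a -19.1 kcal/mol reaction energy in free energy (low modes after Grimme, 1 M) between the minima at the two ends of the path at ωB97M-V/def2-TZVP//B3LYP-D3(BJ)/def2-SVP in the gas phase.

How high is the climb on the way there? One figure to put up is a barrier of 10.9 kcal/mol in electronic energy above the separated molecules at B3LYP-D3(BJ)/def2-SVP in the gas phase. The figure we have been working toward is a barrier of 25.1 kcal/mol in free energy (low modes after Grimme, 1 M) above the complex of the two partners at ωB97M-V/def2-TZVP//B3LYP-D3(BJ)/def2-SVP in the gas phase. The blind forecast of 25.0 kcal/mol for the barrier in free energy (low modes after Grimme, 1 M) above the complex of the two partners at ωB97M-V/def2-TZVP//B3LYP-D3(BJ)/def2-SVP in the gas phase came out 0.1 kcal/mol too low, which counts as a hit.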